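Which bonds change when this five-membered lactone rearranges, and how high is the barrier for it? Look at the groups on the reacting atoms in the reaction as drawn, `CC1(O)[C:7](=[O:2])O[CH2:1][C:6]1(O)[OH:3]>>CC(O)([C:7]1([OH:2])O[CH2:1]1)[C:6](O)=[O:3]`: C6 carries two hydroxyl groups, one of them made up of O3 and H3, and C7 is the carbonyl carbon of the ring ester, with O2 as its carbonyl oxygen. A carbon-carbon bond forms, a hydrogen-oxygen bond forms, a carbon-carbon bond breaks, a hydrogen-oxygen bond breaks, a carbon-oxygen single bond becomes a double bond and a carbon-oxygen double bond becomes a single bond: this pattern the step shares with the other members of its class, steps that start from one molecule, all from two public data sets, all recomputed alike. Of a structure only the changing bonds, and which of them have an atom in common, decide on membership; 10 non-hydrogen atoms is the largest member's size. The ring of the reactant has five atoms: C7, the ester oxygen, C1, C6 and a quaternary carbon that bears a methyl group and a hydroxyl group. This quaternary carbon stands between C6 and C7. C1 is a methylene group bonded to the ester oxygen and to C6. Now take the changes by their labels. C6-C1 breaks, and C1-C7 forms. O3-H3 breaks and O2-H3 forms, and H3 passes from O3 to O2. C6-O3 rises to a double bond, and C7-O2 drops to a single bond. At the saddle point the reacting atoms form a ring of six atoms: C1, C7, O2, H3, O3 and C6. What is new in the product, `CC(O)([C:6](=[O:3])O)[C:7]1([OH:2])[CH2:1]O1`, is a three-membered ring of C7, C1 and the ester oxygen, where C7 now bears a hydroxyl group through O2. C6 now stands outside any ring as the carbon of a carboxylic acid group on the quaternary carbon, with O3 as its carbonyl oxygen. Barriers from the minimum at the reactant end of the path, in electronic energy, in the gas phase, on geometries optimised at B3LYP-D3(BJ)/def2-SVP. This step's barrier is 72.1 kcal/mol at B3LYP/def2-SVP and 72.3 kcal/mol at B3LYP-D3(BJ)/def2-SVP: it moves by +0.2 kcal/mol. Its class, 178 steps computed alike, has a median of -0.9 kcal/mol for that change, with eight of ten from -1.9 kcal/mol to 0.0 kcal/mol: this step lies over the upper end of that span. Here the allowance outweighs the class's median move, -0.9 kcal/mol; take the barrier at B3LYP/def2-SVP of a next step computed alike and add the median of its class; the barrier at B3LYP-D3(BJ)/def2-SVP should lie within 1.0 kcal/mol of that: the sum lay that near in eight of ten or more of the steps counted. If nothing is added, this step's barrier at B3LYP/def2-SVP is 0.2 kcal/mol off the one at B3LYP-D3(BJ)/def2-SVP; once the median is added the distance is 1.1 kcal/mol (the sum: 71.2 kcal/mol): outside the allowance; here the barrier at B3LYP/def2-SVP taken as it is lies nearer than the sum. This step belongs to the 178 steps counted.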